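`[H]/[N:9]=[C:1](/C[NH:3][NH2:6])C(N)=O`

A: Start with the bonds. C1-H3 forms and N9-H6 forms, while N3-H3 breaks and N6-H6 breaks. The reactant is `[H]/[N:9]=[C:1](/C[NH:3][NH2:6])C(N)=O`, the product `[H]/[N:6]=[N:3]/C[CH:1](C(N)=O)[NH2:9]`.

B: Both hydrogens come from the hydrazine end, then, one from each nitrogen. Where do they land?

A: H3 goes to the imine carbon C1, which also bears the amide group, and H6 goes to the imine nitrogen N9. As drawn, N3-N6 rises to a double bond and C1-N9 drops to a single bond.

B: A methylene group links N3 to C1. What shape do the reacting atoms take at the saddle point?

A: There C1, H3, N3, N6, H6 and N9 form a ring of six atoms. The saddle point and the minima on both sides were optimised at B3LYP-D3(BJ)/def2-SVP, and every other level is a single point on those geometries.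

B: Then two things are open. How high is the barrier, and how does the number differ between these levels? Give me the convention before any energy.

A: Here it is: unless something else is named, an energy here is an electronic energy at B3LYP-D3(BJ)/def2-SVP in the gas phase, and a barrier is counted from the minimum at the reactant end of the path.

B: The shifts, please, before the barriers themselves.

A: Taking the other levels one by one, going from B3LYP-D3(BJ)/def2-SVP to M06-2X/def2-TZVP//B3LYP-D3(BJ)/def2-SVP, in electronic energy in the gas phase, raises the barrier, counted from the minimum at the reactant end of the path, by 6.8 kcal/mol.

B: And the remaining level?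

A: Here going from B3LYP-D3(BJ)/def2-SVP to ωB97M-V/def2-TZVP//B3LYP-D3(BJ)/def2-SVP, in electronic energy in the gas phase, raises the barrier, counted from the minimum at the reactant end of the path, by 7.3 kcal/mol.

B: Now the barriers, in the same order of levels.

A: In the calculation, with the saddle point and the minima on both sides kept as optimised at B3LYP-D3(BJ)/def2-SVP, the barrier in electronic energy above the minimum at the reactant end of the path in the gas phase comes to 41.8 kcal/mol at B3LYP-D3(BJ)/def2-SVP, 48.6 kcal/mol at M06-2X/def2-TZVP and 49.1 kcal/mol at ωB97M-V/def2-TZVP.

B: What of the energy between the two minima, starting from the geometry's own level?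

A: The step has a reaction energy of -0.6 kcal/mol in electronic energy between the minima at the two ends of the path at B3LYP-D3(BJ)/def2-SVP in the gas phase.

B: And the two single points?

A: One yields a reaction energy of -2.2 kcal/mol in electronic energy between the minima at the two ends of the path at M06-2X/def2-TZVP//B3LYP-D3(BJ)/def2-SVP in the gas phase.

B: The other?

A: It yields a reaction energy of -2.4 kcal/mol in electronic energy between the minima at the two ends of the path at ωB97M-V/def2-TZVP//B3LYP-D3(BJ)/def2-SVP in the gas phase.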